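What happens to the bonds in this step, and how high is its barrier?

Start with the drawing and with the groups on the reacting atoms: `COCC[CH2:6][C:9](C)(C)[S@:4](C)=[O:1]>>COCC[CH:6]=[C:9](C)C.C[S:4][OH:1]`.

As drawn, from left to right, this step is a sulfoxide syn elimination.

Take the reactant atom by atom. C9 carries two methyl groups and is bonded to S4 and to C6. S4 is drawn with a defined configuration; besides C9, it carries a methyl group and the oxygen O1, which is drawn with a double bond to sulfur. C6 is a methylene carbon: it carries H6, a second hydrogen and a two-carbon chain that ends in a methoxy group.

Now read across the arrow. H6 passes from C6 to O1, and the bond H6-O1 forms. C6-H6 breaks, and C9-S4 breaks as well. C6-C9 rises to a double bond. In the alkene, C9 carries its two methyl groups, while C6 carries one hydrogen and the chain. In the small product, S4 bears a methyl group and a single bond to oxygen, and that oxygen bears H6.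

The geometries are those optimised in the gas phase, and a solvent model enters by single-point energies on them; every barrier here is an electronic energy at B3LYP-D3(BJ)/def2-SVP; barriers are heights above the reactant at its lowest located minimum. For this step the calculation gives a barrier of 24.0 kcal/mol in the gas phase and of 24.1 kcal/mol in a conductor-like polarizable continuum model of toluene: a change of +0.1 kcal/mol. Taking the 127 counted steps of the class together, the median of the shifts is +1.1 kcal/mol, and +0.4 kcal/mol to +1.6 kcal/mol is the span of eight in ten; this step does not belong to those counted and lies below that span. Where a further step of this class comes in, to get the barrier in the conductor-like model of toluene, add 1.1 kcal/mol to the one in the gas phase; the margin on that is 0.7 kcal/mol (so far does the span reach from its median); no error of a continuum model is in that margin, only the spread of the shift; with 0.7 kcal/mol of margin on 1.1 kcal/mol, eight cases of ten share the sign of the shift, while its size runs from +0.4 kcal/mol to +1.6 kcal/mol: which way is settled, how far is not. Worked through for this step, 24.0 kcal/mol plus 1.1 kcal/mol equals 25.1 kcal/mol; the calculation in the conductor-like model of toluene gives 24.1 kcal/mol, so that 1.0 kcal/mol lies between the two, outside the margin; without the 1.1 kcal/mol of the rule the gap is 0.1 kcal/mol, the smaller of the two: here the 1.1 kcal/mol takes the estimate further off. This step's gas-phase barrier is better taken from ωB97M-V/def2-TZVP, which on the same geometries gives 35.8 kcal/mol.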